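Making and breaking in `c1ccc([C@@H:5]2[CH:3]=[CH:2][S:8]2)cc1>>c1ccc(/[CH:5]=[CH:3]/[CH:2]=[S:8])cc1` comes down to four bonds: S8-C5, S8-C2, C3-C5 and C2-C3. S8-C5 breaks. S8-C2 rises to a double bond, C3-C5 rises to a double bond, and C2-C3 drops to a single bond. No bond forms between atoms that are apart in the reactant, so one bond is lost and three change their order.

The reactant is a four-membered ring of S8, C2, C3 and C5, with sulfur joined to C2 and to C5 and a double bond between C2 and C3. C5 is the one saturated ring carbon: it bears a hydrogen and the phenyl group, and it is a stereocentre. C2 and C3 bear one hydrogen each. The phenyl ring carries no label, and none of its bonds stands among the four. Cutting S8-C5 opens the ring and leaves the same four atoms as a chain, S8, C2, C3, C5, with the phenyl group at the C5 end. In the product S8 is a terminal sulfur bonded to C2 alone, and C2 is the carbon of a thiocarbonyl group. C5 is no longer a stereocentre, and the double bond between C3 and C5 is drawn with the E geometry, C2 and the phenyl group trans across it. In the drawing two electron pairs are redistributed: the pair of S8-C5 and the second pair between C2 and C3. The whole change is drawn as one step, ring to chain, and the question left for the calculation is how high the saddle point between the two structures stands.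

Energies are electronic, at B3LYP-D3(BJ)/def2-SVP; the barrier is counted from the minimum at the reactant end of the path; each number in a solvent rests on single points at the gas-phase geometries and is set against the gas phase; 0.5 kcal/mol or less counts as about the same. The calculation finds a barrier of 14.3 kcal/mol in the gas phase for this ring opening. Acetonitrile lowers the barrier by 1.7 kcal/mol in the conductor-like model and lowers it by 1.8 kcal/mol in SMD. Toluene lowers the barrier by 0.8 kcal/mol in the conductor-like model and lowers it by 1.1 kcal/mol in SMD. In the conductor-like model the barrier comes out 0.9 kcal/mol lower in acetonitrile than in toluene. The charges are IAO charges. The labelled atoms are, as drawn, S8, C2, C3 and C5, the sulfur and the three carbons of the ring, and at them S8-C5 breaks, S8-C2 and C3-C5 rise to double bonds, and C2-C3 drops to a single bond. The labelled atoms bear about as much charge, whatever its sign, at the transition state as at the reactant end of the path. In every 100 steps computed alike whose labelled atoms bear about as much charge, signs aside, at the transition state, acetonitrile in the conductor-like model lowers the barrier in 51, raises it in 16 and leaves it about the same in 33: this step belongs to the 51 with the lower barrier; in SMD acetonitrile lowers this step's barrier. With the geometries unchanged, a better level, ωB97M-V/def2-TZVP, gives this step a gas-phase barrier of 21.9 kcal/mol.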